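`Cl[C:1]#[N+:4][O-:7].COC(=O)[C:9]1=[CH:3]CCC1=O`

Before trusting any barrier, ask what has to happen to the atoms. C1-C9 forms and O7-C3 forms: these are the two new bonds. The partners are `Cl[C:1]#[N+:4][O-:7]`, where C1 carries the chlorine and is joined through N4 to O7, and `COC(=O)[C:9]1=[CH:3]CCC1=O`, where C9 carries the ester group and sits beside the ring ketone, with C3 as its double-bond neighbour. In the product `COC(=O)[C@:9]12C(=O)CC[C@H:3]1[O:7][N:4]=[C:1]2Cl` C1-N4 drops to a double bond and C9-C3 drops to a single bond. C1, N4 and O7 come from one molecule, C9 and C3 from the other, and at the saddle point the reacting atoms form a ring of five atoms, with a carbonyl group turned s-cis to the reacting double bond beside it.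

What must be known next? How high is the saddle point, and from which zero is it counted? And how does that number depend on the level that is asked? A convention comes ahead of any answer: energies are given in electronic energy at B3LYP-D3(BJ)/def2-SVP in the gas phase, unless something else is named, and a barrier is counted from the separated molecules. The saddle point and the minima on both sides were optimised at B3LYP-D3(BJ)/def2-SVP; every other level is a single point on those structures.

What does the geometry's own level say about the height? Here the calculation finds a 1.1 kcal/mol barrier in electronic energy above the separated molecules at B3LYP-D3(BJ)/def2-SVP in the gas phase. And about the energy of the ring closure as a whole? The optimised structures yield a reaction energy in electronic energy between the separate, relaxed molecules of the two sides at B3LYP-D3(BJ)/def2-SVP in the gas phase that comes to -48.1 kcal/mol.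

A sceptic asks whether this is the only number on offer. Take the level closest in name. The single points have a 9.2 kcal/mol barrier in electronic energy above the separated molecules at B3LYP/6-31G(d)//B3LYP-D3(BJ)/def2-SVP in the gas phase. As for the shift, going from B3LYP-D3(BJ)/def2-SVP to B3LYP/6-31G(d)//B3LYP-D3(BJ)/def2-SVP, in electronic energy in the gas phase, raises the barrier, counted from the separated molecules, by 8.1 kcal/mol. The two sides of the reaction are then separated by a reaction energy in electronic energy between the separate, relaxed molecules of the two sides at B3LYP/6-31G(d)//B3LYP-D3(BJ)/def2-SVP in the gas phase that comes to -43.1 kcal/mol.

What remains is the third level, different in name throughout. Its single points come with a 9.8 kcal/mol barrier in electronic energy above the separated molecules at ωB97X-D/def2-TZVP//B3LYP-D3(BJ)/def2-SVP in the gas phase. For the reaction as a whole the computed result is a reaction energy in electronic energy between the separate, relaxed molecules of the two sides at ωB97X-D/def2-TZVP//B3LYP-D3(BJ)/def2-SVP in the gas phase that comes to -48.5 kcal/mol. Set against the geometry's own level, going from B3LYP-D3(BJ)/def2-SVP to ωB97X-D/def2-TZVP//B3LYP-D3(BJ)/def2-SVP, in electronic energy in the gas phase, raises the barrier, counted from the separated molecules, by 8.6 kcal/mol.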